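Start with what sits on the reacting atoms, and read it off this line: `[H]/[N:3]=[C:9](\C)N.C[NH:8][CH2:1]C>>C/[N:8]=[CH:1]/C.C[CH:9](N)[NH2:3]`. In the left-hand molecule, C9 carries a methyl group and an amino group and is double-bonded to N3, which bears one hydrogen. In the right-hand molecule, N8 carries a methyl group and H8, and its neighbour C1 carries a methyl group, H1 and a second hydrogen. What has to change? C9-H1 and N3-H8 form, H1-C1 and H8-N8 break, C1-N8 rises to a double bond and C9-N3 drops to a single bond. Count round the reacting atoms at the transition state and you get a ring of six atoms: C9, N3, H8, N8, C1 and H1.

What would you predict from the drawing alone? The forecaster reasoned that C9 would lose the sharing of the amino lone pair once it is saturated, and that the new imine would gain only modest stabilisation. The step should then be clearly uphill, and the transition state should come late and look like the products. The forecaster judged N3 a good base and H8 acidic enough for that proton to move at the start. It reasoned that a protonated N3 would make C9 a far better acceptor for the hydride, so H1 should move afterwards. It concluded that one transition state would separate a proton-transfer stage from a hydride-transfer stage, so the path should run in two stages. It reasoned that an electron-rich C9 and an uphill step would push the barrier up.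

Now walk the path with me from the reactant end. Barriers are counted from the complex of the two partners; unless something else is named they are given in electronic energy, in the gas phase, at B3LYP-D3(BJ)/def2-SVP. By bond order is meant the Wiberg bond order in the IAO basis, by charge the IAO charge. Keep your eye on H8 and H1: at 2% of the stretch of the path in which the bonds change the electronic energy at B3LYP-D3(BJ)/def2-SVP in the gas phase is 18.1 kcal/mol above the complex of the two partners, with C9-H1 at 1.91 Å (bond order 0.04), N3-H8 at 1.69 Å (0.12), H1-C1 at 1.10 Å (0.89), H8-N8 at 1.03 Å (0.79).

Where does the transition state lie? The transition state lies at 43% of the stretch of the path in which the bonds change. On that position, the blind forecast that the transition state would be late does not hold: judged by how far the bond changes have come, the transition state is central. How high does it stand? The calculation gives a 45.8 kcal/mol barrier in electronic energy above the complex of the two partners at B3LYP-D3(BJ)/def2-SVP in the gas phase. Beside that stands a 52.6 kcal/mol barrier in electronic energy above the complex of the two partners at ωB97M-V/def2-TZVP//B3LYP-D3(BJ)/def2-SVP in the gas phase. The blind forecast of 38.0 kcal/mol for the barrier in electronic energy above the complex of the two partners at B3LYP-D3(BJ)/def2-SVP in the gas phase was 7.8 kcal/mol too low.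

How do N3-H8 and H1-C1 compare at that point? At the transition state, N3-H8 is further along than H1-C1. Do they change one after the other? The blind forecast that N3-H8 would change before H1-C1 along the path has the numbers leaning its way: they put N3-H8 ahead at the transition state, though not by enough on every measure for a firm call. For the shape of the path, the forecast that the path would run in two stages does not hold: the path has a single stage.

Now turn to C9-H1 and H1-C1 again: at 75% of the stretch of the path in which the bonds change the electronic energy at B3LYP-D3(BJ)/def2-SVP in the gas phase is 31.5 kcal/mol above the complex of the two partners, with C9-H1 at 1.12 Å (bond order 0.81), N3-H8 at 1.05 Å (0.82), H1-C1 at 1.73 Å (0.10), H8-N8 at 1.72 Å (0.10). The point at 75% of that stretch is not the path's end: its energy stands 20.2 kcal/mol above the minimum at the product end of the path. Across the step the calculation finds a reaction energy of 11.3 kcal/mol in electronic energy between the minima at the two ends of the path at B3LYP-D3(BJ)/def2-SVP in the gas phase.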